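The bonds to be made and broken can be read off the labels of the reaction as drawn: `Fc1ccccc1[C@:9]12O[C@H:7]([CH:5]=[CH:4]1)[C:2](C(F)(F)F)=[C:1]2C(F)(F)F>>Fc1ccccc1-[c:9]1o[cH:7][cH:5][cH:4]1.FC(F)(F)[C:2]#[C:1]C(F)(F)F`. As drawn, from left to right, this step is a retro-Diels-Alder loss of an alkyne from a 7-oxanorbornadiene to a furan.

The reactant is a bicycle with C9 and C7 as its bridgeheads. Three bridges join these two atoms: a lone oxygen, the two carbons C4 and C5 with a double bond between them, and the two carbons C1 and C2 with a double bond between them. Two rings of five members hold the oxygen, and the ring of carbon alone through C9, C1, C2, C7, C5 and C4 has six members. C9 bears no hydrogen; it carries the fluorophenyl group, whose fluorine stands on the ring carbon next to the one bonded to C9. C7, C5 and C4 carry one hydrogen each. C1 and C2 each carry a trifluoromethyl group, so every position on that double bond is taken by a carbon substituent.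

Two single bonds break, C9-C1 and C7-C2. Each of them ties a bridgehead to one end of the C1-C2 bridge, so that bridge comes away as a separate molecule with its two trifluoromethyl groups still in place. C1-C2 rises to a triple bond. No new bond forms between atoms that were apart in the reactant. The two carbon-oxygen bonds at C9 and C7 stay, and so does the bond from C9 to the fluorophenyl group.

In the remaining piece, C9-C4 rises to a double bond, C5-C7 rises to a double bond, and C4-C5 drops to a single bond. The new ring is the furan of five members, made up of the oxygen, C9, C4, C5 and C7, with the fluorophenyl group on C9 beside the oxygen and a hydrogen on C7.

Counted from the reactant at its lowest located minimum; in this class one molecule passes through the saddle point; all at B3LYP-D3(BJ)/def2-SVP, geometries and harmonic frequencies too, as an ideal gas at 298.15 K and 1 atm. From electronic to Gibbs free energy a barrier adds three changes: zero-point energy, thermal enthalpy, and entropy times minus the temperature. In electronic energy 28.1 kcal/mol, in free energy 25.5 kcal/mol: this reaction's correction comes to -2.6 kcal/mol. The entropy term alone comes to -1.1 kcal/mol: a single molecule keeps its translation and nearly all its rotation on the way to the saddle point. 196 reactions of the class are counted: their median correction is -3.8 kcal/mol, and four of five run from -4.4 kcal/mol to -3.0 kcal/mol; here it lies over that range. For a further reaction of the class: its electronic barrier less 3.8 kcal/mol, margin 0.8 kcal/mol: enough in at least four of five counted reactions. Here: 28.1 kcal/mol less 3.8 kcal/mol leaves 24.3 kcal/mol, against 25.5 kcal/mol computed: 1.2 kcal/mol apart, outside the margin. With the geometries unchanged, a better level, ωB97M-V/def2-TZVP, gives this step an electronic barrier of 35.2 kcal/mol.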